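Bonds to make and break in `C[NH:5][CH:4](O)[CH2:2][CH:7]=[CH2:3]>>[CH3:3][CH:7]=[CH2:2].C/[N:5]=[CH:4]\O`: C3-H5 forms, while N5-H5 and C4-C2 break. The steps of one class all share one pattern of changing bonds between the same elements; in this step a carbon-hydrogen bond forms, a carbon-carbon bond breaks, a hydrogen-nitrogen bond breaks, a carbon-carbon single bond becomes a double bond, a carbon-nitrogen single bond becomes a double bond and a carbon-carbon double bond becomes a single bond; the members are steps that start from one molecule, taken from two public data sets and computed anew. The sorting looks at the changing bonds and at which of them share an atom, at nothing beyond in the molecule; the members hold up to 10 non-hydrogen atoms.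

The reactant is one open-chain molecule, a four-carbon chain that ends in a vinyl group. C4 carries a hydroxyl group, one hydrogen, the nitrogen N5 and the methylene C2. N5 carries a methyl group and H5, the hydrogen on the move in this step. C2 links C4 to C7, and C7 is double-bonded to the terminal methylene C3. The hydrogen goes from nitrogen to the terminal alkene carbon, and cutting the chain at C4-C2 gives two molecules. At the saddle point the reacting atoms H5, N5, C4, C2, C7 and C3 form a ring of six atoms. The products are propene and an imidic acid with a methyl group on nitrogen. In propene, C7-C2 rises to a double bond, C3-C7 drops to a single bond, and C3 is now a methyl carbon bearing the former H5. In the other product, C4-N5 rises to a double bond, with the methyl on N5 and the hydroxyl on C4 drawn on the same side of it, and N5 now bears no hydrogen.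

Geometries from B3LYP-D3(BJ)/def2-SVP; on them electronic energies in the gas phase, barriers from the minimum at the reactant end of the path. From M06-2X/def2-TZVP to ωB97M-V/def2-TZVP this step's barrier goes from 47.0 kcal/mol to 48.6 kcal/mol: by +1.6 kcal/mol. Of its class 62 steps are computed alike: for them that move has a median of +1.4 kcal/mol, and eight of ten lie between -0.2 kcal/mol and +2.1 kcal/mol: this step lies inside that span. The class's median move, +1.4 kcal/mol, is smaller than the allowance, so it is the allowance that counts; for a next step computed alike expect the barrier at ωB97M-V/def2-TZVP within 1.6 kcal/mol of its barrier at M06-2X/def2-TZVP plus the class's median: of the steps counted, eight of ten or more bear that out. Taken as it is, this step's barrier at M06-2X/def2-TZVP misses the one at ωB97M-V/def2-TZVP by 1.6 kcal/mol; adding the median gives 48.4 kcal/mol and leaves 0.2 kcal/mol: within the allowance. This step is itself among the 62 steps counted.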